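We start at the board with the bonds in this step: `CCc1cc(-c2ccc3c(c2)CCC[C:2]3=[O:3])ccc1OC.[RuH:5]<-1<-2<-3<-4<-5<-6(<-[c]7([cH]5[cH]1[c]4([cH]2[cH]73)C(C)C)C)[N](S(=O)(=O)C)CC[NH2:4]6>>CCc1cc(-c2ccc3c(c2)CCC[C@H:2]3[OH:3])ccc1OC.[Ru:5]<-1<-2<-3<-4<-56([NH:4]CC[N]6S(=O)(=O)C)<-[cH]6[c]1([cH]5[cH]4[c]3([cH]26)C(C)C)C`. In the drawing C2-H5 and O3-H4 form, and Ru5-H5 and N4-H4 break. As drawn, the step is a transfer of two hydrogens, one from ruthenium and one from nitrogen, to a carbonyl group. The ketone C2-O3 sits in a tetralone frame whose benzene ring carries another aryl ring with ethyl and methoxy groups. At the start Ru5 carries cymene and a mesylated ethylenediamine, and on it we mark H5 on the metal and H4 on N4. The origin of both geometries and energies is OrbMol v2 (a neural network potential). The aromatic ring on C2 points away from the ring ligand of Ru5, and the opposite arrangement was not computed.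

The forecaster was given the drawing, the kind of step, the method and a note on the starting form, but no number. The forecaster expected a concerted but uneven delivery from outside the metal's coordination sphere, with H5 passing from Ru5 to C2 first and H4 following late from N4 while still hydrogen-bonded to O3. It reasoned that the sulfonyl group on the other nitrogen made the hydride less eager to leave, yet made H4 more acidic and steadied the amido product. It judged C2 a conjugated aryl ketone carbon, slightly dulled by the electron-rich biaryl group, and it charged this approach a small cost for a lost contact between the aromatic ring and the ligand's ring hydrogens. It reasoned that a hydrogen-bonded encounter minimum as reference kept the gas-phase barrier modest. It expected the bonds gained and lost to roughly balance, and it called the step slightly downhill, with the alcohol held to the basic amido nitrogen and N4 feeding the electron-poor metal. It pictured hydride transfer at the transition state as well advanced but unfinished, with the metal holding the hydrogen firmly until late.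

Now we turn to the calculation. Where does the hydride sit? At the saddle point C2-H5 is 1.23 Å, and at the saddle point Ru5-H5 stands at 1.90 Å. For C2-H5 in the transition state the forecast stood at 1.60 Å, 0.37 Å too long. On Ru5-H5 in the transition structure the forecaster said 1.72 Å, which is 0.18 Å too short. And the proton? O3-H4 is 1.35 Å in the transition state, and N4-H4 is 1.16 Å at the saddle point. Taken together, at the transition state the hydride lies nearer to carbon than to the metal but still bridges both, and the proton is on the move. The angle Ru5-H5-C2 is 150° in the transition structure, and the angle N4-H4-O3 measures 165° in the transition structure. O3-C2 is 1.33 Å in the transition structure, and Ru5-N4 is 2.09 Å at the transition state. No bond lengths are given for the start and the end, as too few were checked.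

OrbMol v2 imitates ωB97M-V/def2-TZVPD; a small network taught at this level on similar steps corrected its electronic energies. At the start and at the end the two molecules lie together as one complex. Gas-phase electronic energy is meant, counted from the starting minimum. We find a 23.7 kcal/mol barrier. The start is one located arrangement of the partners, in one conformer, which need not be the lowest. The end lies 11.0 kcal/mol above the start, which leaves a barrier of 12.7 kcal/mol for the way back. The forecast of 9.0 kcal/mol for the barrier lay 14.7 kcal/mol too low, and the guess of -2.0 kcal/mol for the end minus the start turned out 13.0 kcal/mol too low. The electronic energies contain no zero-point energy, while a hydrogen moves in this step. A stop on the way, at an ion pair in which only the hydride has moved, is not ruled out by this method, and it would mean a second saddle point. Just this step of the cycle was calculated.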